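Two bonds have to be made in `C/[N:9]=[N+:5](\C)[N-:1]C.Cl[C:3]#[CH:7]>>C[N:9]1[N:5](C)[N:1](C)[C:3](Cl)=[CH:7]1`: N9-C7 and N1-C3, and the drawing shows none that breaks. N9-N5 is a double bond on the left of the arrow and drops to a single bond in the ring. C7-C3 is a triple bond in `[CH:7]#[C:3]Cl` and a double bond in `C[N:9]1[CH:7]=[C:3](Cl)[N:1](C)[N:5]1C`. On the left, `C/[N:9]=[N+:5](\C)[N-:1]C` is an open chain of three nitrogen atoms, each with one methyl group: N9 is doubly bonded to N5, N5 carries the formal positive charge and N1 the formal negative charge. The other partner, `[CH:7]#[C:3]Cl`, has chlorine on C3 and hydrogen on C7. The two ends of the chain take up the two carbons: N9 binds C7, the carbon with hydrogen, and N1 binds C3, the carbon with chlorine. The chain and the two carbons so close a five-membered ring of N9, N5, N1, C3 and C7, and the formal charges are gone in `CN1C=C(Cl)N(C)N1C`.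

As drawn, from left to right, this step is a 1,3-dipolar cycloaddition of an azimine to an alkyne.

What the drawing leaves open is how the path runs between these structures: where the transition state lies, how high it stands, and how the two new bonds relate to each other on the way. In this account, the level is B3LYP-D3(BJ)/def2-SVP in the gas phase and the energies are given in electronic energy, unless something else is named; a barrier is counted from the complex of the two partners. Bond orders are Wiberg bond orders in the IAO basis and charges are IAO charges.

Attention goes to the two pairs of atoms that carry the new bonds, N9 with C7 and N1 with C3. At 25% of the stretch of the path in which the bonds change the electronic energy at B3LYP-D3(BJ)/def2-SVP in the gas phase is 12.3 kcal/mol above the complex of the two partners, with N9-C7 at 2.29 Å (bond order 0.20), N1-C3 at 2.35 Å (0.18).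

Where does the transition state lie on this stretch? The transition state lies at 36% of the stretch of the path in which the bonds change. How high does it stand? The calculation gives a 13.2 kcal/mol barrier in electronic energy above the complex of the two partners at B3LYP-D3(BJ)/def2-SVP in the gas phase. Beside it stands a 15.2 kcal/mol barrier in electronic energy above the complex of the two partners at ωB97M-V/def2-TZVP//B3LYP-D3(BJ)/def2-SVP in the gas phase.

How far have the new bonds come at the transition state? The two forming bonds have made 26% of their change in bond order at the transition state, on average: by that measure (under 40% early, over 60% late) it is early; where it lies on the way, in per cent of the stretch, is another measure. And which of N1-C3 and N9-C7 has come further there? At the transition state, N1-C3 and N9-C7 are about equally far along. Do N9-C7 and N1-C3 change together or one after the other over the whole stretch? Along the path N9-C7 and N1-C3 change together. The path runs in one stage.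

Past the transition state, the atoms to read are the same: N9 and C7, N1 and C3. At 51% of the stretch of the path in which the bonds change the electronic energy at B3LYP-D3(BJ)/def2-SVP in the gas phase is 10.6 kcal/mol above the complex of the two partners, with N9-C7 at 2.03 Å (bond order 0.49), N1-C3 at 2.05 Å (0.46). At 51% of that stretch the path is not yet at its end: the energy there lies 62.8 kcal/mol above the minimum at the product end of the path. The step as a whole comes to a -52.2 kcal/mol reaction energy in electronic energy between the minima at the two ends of the path at B3LYP-D3(BJ)/def2-SVP in the gas phase.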